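A: Start with what the forecaster could see. It had the reactant `C[CH:4](C)[O:1][N:3]=[C:8](N)N` and the product `C[C-:4](C)/[O+:1]=[N:3]\[CH:8](N)N`, the bonds that change, the level and the medium. It had no number of the calculation.

B: What do the drawings alone say?

A: H4 sits on C4, the carbon that bears two methyl groups and O1. In the product the former H4 sits on C8, the carbon that bears two amino groups. C4-H4 breaks and C8-H4 forms. The atoms O1 and N3 lie between the two carbons. The product is drawn with a negative formal charge on C4 and a positive one on O1.

B: How did the forecaster get from there to a barrier?

A: The forecaster reasoned that the electron pair of the bond to hydrogen would stay on C4. It thought the two methyl groups would do nothing to steady a negative charge there. The forecaster pictured H4 travelling as a proton toward a carbon already fed with density by its two amino groups. It reasoned that the donor bond should be strong and nonacidic, and that the acceptor carbon should be a poor electrophile. With no solvent around the separated charges, it expected a costly product.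

B: And the look of the saddle point?

A: The forecaster concluded that the transition state should lie toward the product side. It expected the bond at C4 to be stretched and the new bond at C8 to be closer to its final length. It also thought the bent transfer past O1 and N3 would add to the cost. The forecaster argued that the transition state would already carry charge separation, so it expected the barrier to exceed that of a neutral sigmatropic shift.

B: Then the geometry. Where does H4 start?

A: The optimised structures have C4-H4 measuring 1.11 Å at the reactant end of the path, and the finished new bond is C8-H4 measuring 1.11 Å at the product end of the path.

B: And at the saddle point, on the C8 side?

A: There the calculation finds C8-H4 measuring 1.29 Å at the transition state. For this forming bond, the forecast of 1.32 Å for C8-H4 is 0.03 Å longer than the calculated value and counts as a hit.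

B: The C4 side?

A: The same structure shows C4-H4 measuring 1.62 Å. The forecast of 1.50 Å for C4-H4 is 0.12 Å shorter than the calculated value and counts as a hit.

B: Lengths are one scale. What do the bond orders say?

A: A word on definitions: charges are IAO charges and bond orders are Wiberg bond orders in the IAO basis, at B3LYP-D3(BJ)/def2-SVP. The hydrogen has a C8-H4 bond order of 0.59 at the transition state and a C4-H4 bond order of 0.32. Counted as progress, on average the two forming and breaking bonds stand at 66% of their change in bond order.

B: Is there any pause along the way?

A: In the calculation the path runs in one stage. On the position of the saddle point, the blind forecast that the transition state would be late holds: the saddle point is late.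

B: Do the charges on the three atoms move?

A: C4 carries 0.13 e on C4 at the reactant end of the path and 0.17 e on C4 at the transition state. H4 carries 0.11 e on H4 at the reactant end of the path and 0.07 e on H4 at the transition state. C8 carries 0.34 e on C8 at the reactant end of the path and 0.23 e on C8 at the transition state.

B: Now the energies. By which convention?

A: The convention is this: unless something else is named, an energy here is an electronic energy at M06-2X/def2-TZVP on geometries from B3LYP-D3(BJ)/def2-SVP in the gas phase, and a barrier is counted from the minimum at the reactant end of the path. The product end gives a reaction energy in electronic energy between the minima at the two ends of the path at M06-2X/def2-TZVP//B3LYP-D3(BJ)/def2-SVP in the gas phase that comes to 67.5 kcal/mol.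

B: And the climb to the saddle point?

A: The computed path has a barrier in electronic energy above the minimum at the reactant end of the path at M06-2X/def2-TZVP//B3LYP-D3(BJ)/def2-SVP in the gas phase that comes to 87.5 kcal/mol. As to that height, the blind forecast of 70.0 kcal/mol for the barrier in electronic energy above the minimum at the reactant end of the path at M06-2X/def2-TZVP//B3LYP-D3(BJ)/def2-SVP in the gas phase lies 17.5 kcal/mol under the calculated value.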